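`C[NH:3][C:4](=O)[CH2:5][N:7]([C:6]([CH2:1]Sc1ccccc1Cl)=[O:2])[CH2:8]c1ccc(-n2cncn2)cc1`

Around the bond C6-N7 stand the groups that decide its motion: on C6 the oxygen O2 and the methylene C1, whose thioether arm ends in a chlorophenyl ring, and on N7 the benzylic methylene C8 and the methylene C5, which leads through the carbonyl carbon C4 to N3-H3. The molecule is `C[NH:3][C:4](=O)[CH2:5][N:7]([C:6]([CH2:1]Sc1ccccc1Cl)=[O:2])[CH2:8]c1ccc(-n2cncn2)cc1`, and its moving part is C6-N7. The step is a rotation about the bond from carbon to nitrogen in a tertiary amide. The aromatic ring on C8 carries a triazole ring at its far end, and N3 bears a methyl group. The energies and geometries were computed with OrbMol v2 (a neural network potential).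

The forecaster began from the donation of the lone pair on N7 into the carbonyl at C6, and reasoned that twisting broke this donation, leaving lost resonance as the main part of the barrier. With no surroundings to favour the planar form, the forecaster took a simple dialkyl amide in an isolated molecule as the reference. The forecaster then judged that C8 and C5 crowded the thioether arm at C1 in the planar form, and that twisting relieved this strain and trimmed the barrier. The sulfur arm was thought to pull a little on the carbonyl, the carbonyl at C4 to weaken N7 as a donor, and N3-H3 to reach toward the pyramidal N7 at the saddle point for a small stabilisation, and together these placed the estimate just under the reference. For the energy change, the forecaster saw that C5 lay beside O2 at the end, which let H3 close a hydrogen-bonded ring onto O2, whereas the start had only weaker contacts to sulfur or an aromatic ring, and so placed the end modestly below the start. At the saddle point, the forecaster reasoned, the moving bond lost its partial double-bond character and stretched.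

The potential approximates ωB97M-V/def2-TZVPD. The side of O2 is held by C8 at the start and by C5 at the end. The dihedral angle O2-C6-N7-C5 reads 71° at the transition state, against about 170° at the start and about 5° at the end. At the start the dihedral angle O2-C6-N7-C8 is about -5°, at the transition state -75°, at the end about -170°. At the transition state C8 and C5 straddle the carbonyl plane and lean toward O2. At the start the total of the bond angles around N7 is 360°, at the saddle point about 350°, at the end 360°. C6-N7 runs from 1.37 Å through 1.43 Å in the transition structure to 1.36 Å. The guess of 1.45 Å for the axis at the saddle point came out 0.02 Å too long. C6-O2 is 1.22 Å at the start, 1.21 Å in the transition structure and 1.23 Å at the end, and C6-C1 is 1.51 Å at all three points. C4-C5 turns as well on the way: the torsion angle N3-C4-C5-N7 is about 0° at the start, 40° in the transition structure and about 55° at the end. The distance H3···O2 runs from 3.3 Å at the start to 2.0 Å at the saddle point and to 2.1 Å at the end.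

Gas-phase electronic energy is meant, measured from the starting form. The turn requires a climb of 18.0 kcal/mol to the saddle point. The barrier comes from one initial conformer. On the barrier the forecaster gave 16.0 kcal/mol, which is 2.0 kcal/mol too low. The path also carries a return barrier of 19.2 kcal/mol. The end lies 1.2 kcal/mol below the start. The guess for the end minus the start, -2.0 kcal/mol, came out 0.8 kcal/mol too low. Only one of the two ways over the top was calculated.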